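Start with what hangs on the ring in `C[c:1]1[n:7][c:4](O)[c:9](C)[o:3]1`: a methyl group on C1, a hydroxy group on C4 and a methyl group on C9, with O3 joining C1 to C9 and N7 joining C1 to C4. The other member, `C[c:1]1[n:7][c:4](C)[c:9](C)[o:3]1`, has a methyl group on C4 and is drawn the same everywhere else. The reaction as drawn for the hydroxy member is `C[c:1]1[n:7][c:4](O)[c:9](C)[o:3]1>>C[C:1]1=[N:7][C@:4]1(O)[C:9](C)=[O:3]`. C1-O3 breaks and the new bond C4-C1 forms. The five-membered ring is gone, and the product `C[C:9](=[O:3])[C@@:4]1(O)[N:7]=[C:1]1C` is a three-membered ring with an acetyl group and the hydroxy group both on one carbon. The methyl member ends in the same kind of ring, `C[C:9](=[O:3])[C:4]1(C)[N:7]=[C:1]1C`. The group that varies sits directly on C4, an atom that gains a bond in this step.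

The forecaster pictured C4 attacking C1 with O3 leaving toward C9. It reasoned that a hydroxy group on C4 would push electron density through that carbon and make it more willing to bond to C1. It expected the same group to help polarize the breaking C1-O3 bond. At the transition state the forecaster expected an electron-poor C4, and it expected lone-pair donation from the hydroxy group to lower the energy of that carbon. The forecaster argued that a methyl group would offer little of this help. The forecaster concluded that the hydroxy member would have the lower barrier, and it guessed a size for the gap.

Energies are given in electronic energy at ωB97M-V/def2-TZVP//B3LYP-D3(BJ)/def2-SVP in the gas phase, unless something else is named, and a barrier is counted from the minimum at the reactant end of the path. On the direction of the effect, the blind forecast that the hydroxy member would have the lower barrier does not hold: the barrier in electronic energy above the minimum at the reactant end of the path at ωB97M-V/def2-TZVP//B3LYP-D3(BJ)/def2-SVP in the gas phase for the methyl member, 82.6 kcal/mol, is lower than that for the hydroxy member, 84.8 kcal/mol. The blind forecast of 3.0 kcal/mol for the gap by which the hydroxy member would lie below the other, both barriers taken in electronic energy above the minimum at the reactant end of the path at ωB97M-V/def2-TZVP//B3LYP-D3(BJ)/def2-SVP in the gas phase, came out 5.2 kcal/mol too large. With one group changed on C4, the barrier in electronic energy above the minimum at the reactant end of the path at ωB97M-V/def2-TZVP//B3LYP-D3(BJ)/def2-SVP in the gas phase of the hydroxy member lies 2.2 kcal/mol above that of the methyl member.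

Now to the transition states, taking the bonds one at a time. The change sits on C4, and the bond to ask about next is the one from C4 to C1. The bond orders are of Wiberg's kind, in the IAO basis, at B3LYP-D3(BJ)/def2-SVP. The share of its change in bond order that C1-C4 has made at the transition state of the methyl member, 33%, and the share of its change in bond order that C4-C1 has made at the transition state of the hydroxy member, 29%, are about the same. The optimised structures have C4-C1 measuring 2.03 Å at the transition state of the hydroxy member and C1-C4 measuring 2.00 Å at the transition state of the methyl member.

Next comes the bond that breaks. The share of its change in bond order that C1-O3 has made at the transition state of the methyl member, 86%, and that at the transition state of the hydroxy member, 87%, are about the same. C1-O3 at the transition state of the hydroxy member, 2.35 Å, is longer than that bond at the transition state of the methyl member, 2.26 Å. Setting the two bonds against each other in each member, at the transition state of the hydroxy member, C1-O3 is further along than C4-C1, and at the transition state of the methyl member, C1-C4 is less advanced than C1-O3. For the position on the path, the transition state is central in both members. At the product end, the reaction energy in electronic energy between the minima at the two ends of the path at ωB97M-V/def2-TZVP//B3LYP-D3(BJ)/def2-SVP in the gas phase for the hydroxy member, 37.9 kcal/mol, is lower than that for the methyl member, 40.2 kcal/mol.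

And the C1-O3 distance at the transition state: does it go along with the barrier in this pair?

In this pair the lower barrier in electronic energy above the minimum at the reactant end of the path at ωB97M-V/def2-TZVP//B3LYP-D3(BJ)/def2-SVP in the gas phase goes with the shorter C1-O3 distance at the transition state.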